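`Br[C:5]([CH:6]=[CH2:7])=[CH2:2].C/[N:8]=[CH:3]/c1cccc([N+](=O)[O-])c1`

I start with what is drawn. The bromine sits on C5, which is bonded to the methylene end C2 and to C6, and C6 carries the methylene end C7. The imine has a methyl group on N8 and a ring with a nitro group on C3. Here is the step: `Br[C:5]([CH:6]=[CH2:7])=[CH2:2].C/[N:8]=[CH:3]/c1cccc([N+](=O)[O-])c1>>C[N:8]1[CH2:7][CH:6]=[C:5](Br)[CH2:2][C@@H:3]1c1cccc([N+](=O)[O-])c1`. Two bonds form, C2-C3 and C7-N8. C3-N8 drops to a single bond. C2-C5 and C6-C7 each drop to a single bond, and C5-C6 rises to a double bond. As drawn, the product has a ring of six atoms. The step drawn here, read from left to right, is a hetero-Diels-Alder reaction of a diene with a heterodienophile.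

How high is the climb? I have no number yet, so I turn to a forecast made blind. The forecaster reasoned that the nitro group would make C3 more electrophilic. The forecaster thought the bromine would be a weak perturbation. The forecaster judged a neutral imine to be a reluctant two-atom partner. It expected a barrier above that of a simple diene and alkene pair. The forecaster reasoned that trading two pi bonds for two sigma bonds would release much energy. It expected lost conjugation at the imine and a weaker carbon-nitrogen sigma bond to temper that gain.

Now I fix my ground: what follows is electronic energy at ωB97M-V/def2-TZVP on geometries from B3LYP-D3(BJ)/def2-SVP in the gas phase, with each barrier counted from the separated molecules, wherever nothing else is named. The calculation places the saddle point at a barrier of 21.3 kcal/mol above the separated molecules, in electronic energy at ωB97M-V/def2-TZVP//B3LYP-D3(BJ)/def2-SVP in the gas phase. The blind forecast of 27.0 kcal/mol for the barrier in electronic energy above the separated molecules at ωB97M-V/def2-TZVP//B3LYP-D3(BJ)/def2-SVP in the gas phase proved 5.7 kcal/mol too high.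

I move on through the kinds of energy. Zero-point energy is the vibrational energy that a molecule keeps even at absolute zero. With that term I get a barrier of 23.0 kcal/mol above the separated molecules, in electronic energy with zero-point energy at ωB97M-V/def2-TZVP//B3LYP-D3(BJ)/def2-SVP in the gas phase. Enthalpy comes next, with a barrier of 22.4 kcal/mol above the separated molecules, in enthalpy at ωB97M-V/def2-TZVP//B3LYP-D3(BJ)/def2-SVP in the gas phase. Free energy is my next stop: a barrier of 36.6 kcal/mol above the separated molecules, in free energy (harmonic, 1 atm) at ωB97M-V/def2-TZVP//B3LYP-D3(BJ)/def2-SVP in the gas phase. I switch on the low-mode treatment and change the standard state, and I reach a barrier of 35.8 kcal/mol above the separated molecules, in free energy (low modes after Grimme, 1 M) at ωB97M-V/def2-TZVP//B3LYP-D3(BJ)/def2-SVP in the gas phase.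

Next I keep the geometries and vary the method. On the geometries optimised at B3LYP-D3(BJ)/def2-SVP, the saddle point's and those of the minima on both sides, the barrier in electronic energy above the separated molecules in the gas phase comes to 14.4 kcal/mol at B3LYP-D3(BJ)/def2-SVP, 20.1 kcal/mol at M06-2X/def2-TZVP, 15.3 kcal/mol at PBE0-D3(BJ)/def2-TZVP, 17.8 kcal/mol at ωB97X-D/def2-SVP and 21.3 kcal/mol at ωB97M-V/def2-TZVP.

Solvent comes last: at B3LYP-D3(BJ)/def2-SVP, in electronic energy, a conductor-like polarizable continuum model of acetonitrile in place of the gas phase moves the barrier, counted from the separated molecules, by 0.7 kcal/mol: the two values count as about the same.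

Where does the step lead? The path ends with a -27.7 kcal/mol reaction energy between the minima at the two ends of the path, in electronic energy at ωB97M-V/def2-TZVP//B3LYP-D3(BJ)/def2-SVP in the gas phase. The separated species show a -33.6 kcal/mol reaction energy between the separate, relaxed molecules of the two sides, in electronic energy at ωB97M-V/def2-TZVP//B3LYP-D3(BJ)/def2-SVP in the gas phase. The blind forecast of -31.0 kcal/mol for the reaction energy in electronic energy between the separate, relaxed molecules of the two sides at ωB97M-V/def2-TZVP//B3LYP-D3(BJ)/def2-SVP in the gas phase proved 2.6 kcal/mol too high.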